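At the reactant end of the path, two molecules stand as drawn, with no bond between them. One is the azide `CC(C)[N:1]=[N+:4]=[N-:6]`, the other the cyano compound `CCN(C)[C:5]#[N:7]`. In the azide, a chain of three nitrogen atoms, N1, N4 and N6, is attached to an isopropyl group through N1; N4 bears the formal positive charge and N6 the formal negative charge. In the other partner, the carbon C5 is triple-bonded to the terminal nitrogen N7, and C5 also carries an amino nitrogen with one ethyl and one methyl group. Written with labels on the reacting atoms, the step is `CC(C)[N:1]=[N+:4]=[N-:6].CCN(C)[C:5]#[N:7]>>CCN(C)[c:5]1[n:1](C(C)C)[n:4][n:6][n:7]1`.

The step drawn here, read from left to right, is a 1,3-dipolar cycloaddition of an organic azide to a cyano group.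

The product on the right, `CCN(C)[c:5]1[n:7][n:6][n:4][n:1]1C(C)C`, holds a five-membered ring of one carbon and four nitrogen atoms. The ring runs C5, N1, N4, N6, N7 and back to C5: the azide contributes three ring atoms and the cyano group two. The isopropyl group stays on N1 and the amino group stays on C5. Two bonds must form. N1-C5 joins the substituted end of the azide to the carbon of the cyano group, and N6-N7 joins the terminal nitrogen of the azide to the nitrogen of the cyano group. N1-N4, N4-N6 and C5-N7 remain in the ring as links between the same atoms. The drawing says what is joined to what; the energies and distances along the way have to come from the calculation.

Here the level is B3LYP-D3(BJ)/def2-SVP in the gas phase, energies are told in electronic energy and a barrier is measured from the complex of the two partners, save where something else is named. Bond orders are Wiberg bond orders in the IAO basis.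

Where on the path does the transition state lie? The transition state is reached at 38% of the stretch of the path in which the bonds change. Its reacting atoms form a ring of five atoms, and the two distances to look at there are N1-C5 and N6-N7. In the calculation, at 38% of the stretch of the path in which the bonds change, the electronic energy at B3LYP-D3(BJ)/def2-SVP in the gas phase is 26.5 kcal/mol above the complex of the two partners, with N1-C5 at 1.94 Å (bond order 0.40), N6-N7 at 2.16 Å (0.33).

How high is the barrier? The climb comes out as a barrier of 26.5 kcal/mol above the complex of the two partners, in electronic energy at B3LYP-D3(BJ)/def2-SVP in the gas phase. Beside it stands a barrier of 28.8 kcal/mol above the complex of the two partners, in electronic energy at ωB97M-V/def2-TZVP//B3LYP-D3(BJ)/def2-SVP in the gas phase.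

Is this transition state early or late? Early or late is judged here by the bond orders: on average the two forming bonds have come 29% of their way at the transition state (early under 40%, late over 60%), which makes it early; the place on the way, in per cent of the stretch, is a second measure. The path runs in one stage.

Then look again at N1-C5 and N6-N7, the two bonds that close the ring. Along the computed path, at 97% of the stretch of the path in which the bonds change, the electronic energy at B3LYP-D3(BJ)/def2-SVP in the gas phase is 19.3 kcal/mol below the complex of the two partners, with N1-C5 at 1.40 Å (bond order 1.15), N6-N7 at 1.42 Å (1.19).

The point at 97% of that stretch is not the path's end: its energy stands 8.3 kcal/mol above the minimum at the product end of the path. The step has a -27.6 kcal/mol reaction energy between the minima at the two ends of the path, in electronic energy at B3LYP-D3(BJ)/def2-SVP in the gas phase.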